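`C[c:10]1[n:3][n:7][cH:1][n:5][n:9]1.C[C:4]#[C:6]Br`

C10-C6 and C1-C4 are the two bonds to be made, and no link between two atoms has to be broken, in the reaction `C[c:10]1[n:3][n:7][cH:1][n:5][n:9]1.C[C:4]#[C:6]Br>>C[C@:10]12[N:3]=[N:7][C@H:1]([N:5]=[N:9]1)[C:4](C)=[C:6]2Br`. The step drawn here, read from left to right, is a Diels-Alder reaction of an azine with an alkyne.

What are the two molecules? One is a six-membered ring of C10, N3, N7, C1, N5 and N9, with its nitrogens in adjacent pairs, N3 beside N7 and N5 beside N9. The other is an alkyne, with the triple bond C6-C4.

What sits at the reacting atoms? C10 carries a methyl group and C1 a hydrogen; C4 carries a methyl group and C6 a bromine. C10-C6 joins the methyl-bearing ring carbon to the bromine-bearing alkyne carbon.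

What happens to the bonds already there? C10-N3, C10-N9, N7-C1 and N5-C1 each drop to a single bond, while N3-N7 and N9-N5 each rise to a double bond.

What is new in the product? A two-carbon bridge with a C6-C4 double bond now spans C10 and C1, giving a bicyclic skeleton. C10 bears its methyl group, N3, N9 and C6; C1 bears its hydrogen, N7, N5 and C4.

Barriers from the separated molecules, in electronic energy, in the gas phase, on geometries optimised at B3LYP-D3(BJ)/def2-SVP. At M06-2X/def2-TZVP this step's barrier is 20.8 kcal/mol, at ωB97M-V/def2-TZVP 20.2 kcal/mol: a move by -0.6 kcal/mol. The moves of 182 steps computed alike in its class have the median -0.2 kcal/mol; eight of ten of those steps lie between -0.7 kcal/mol and +0.2 kcal/mol: this step lies inside that span. A small median move, -0.2 kcal/mol: the allowance is what to mind; for a next step of this class computed alike, add the class's median to its barrier at M06-2X/def2-TZVP and allow 0.5 kcal/mol either way for the barrier at ωB97M-V/def2-TZVP: eight of ten or more of the steps counted came within the allowance. By themselves this step's two barriers differ by 0.6 kcal/mol; once the median is added the distance is 0.4 kcal/mol (the sum: 20.6 kcal/mol): within the allowance. This step belongs to the 182 steps counted.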